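A: The bonds at stake in `c1c(ccc(CCc2[c:2]c(OC[CH:4]=[CH2:5])c(C)c(c2)O[C@H]2[C@@H]([C@H]([C@H](O)[C@@H](CO)O2)O)O)c1)OC>>[C@H]1([C@@H](O)[C@H](Oc2cc([c:2]3c(c2C)OC[CH:4][CH2:5]3)CCc2ccc(cc2)OC)O[C@@H]([C@H]1O)CO)O` are C5-C2 and C5-C4. C5-C2 forms, C5-C4 becomes a single bond, and nothing is drawn as breaking.

B: What sits on the reacting atoms?

A: C2 is the ring carbon drawn with an open valence. One neighbour carries the allyloxy oxygen, the other carries the two-carbon chain to the methoxyphenyl ring. C5 is the terminal methylene of the allyl group, and C4 is the next carbon, linked through one more methylene to that oxygen. In the product the open valence sits on C4.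

B: What do we call the step?

A: In kind, the step is an attack of an aryl radical on an allyl group that closes a six-membered ring.

B: Then the transition state. How far apart are C5 and C2 there, and how long is C5-C4?

A: The calculation gives C5-C2 of length 2.32 Å in the transition structure and C5-C4 measuring 1.34 Å in the transition state.

B: And on either side of the transition state, what do the same bonds measure?

A: Set beside those stand C5-C4 measuring 1.32 Å in the path's first minimum, C5-C4 measuring 1.48 Å at the end of the path and C5-C2 measuring 1.52 Å at the end of the path.

B: How large is the barrier, and where does the step finish?

A: A word on the energies: gas-phase electronic energy is meant, counted from the minimum at the start of the path. Both energies and geometries stem from OrbMol v2, a neural network potential. This step has a 7.6 kcal/mol barrier. One starting conformer underlies the barrier.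

B: And its finish?

A: Its balance is a reaction energy that comes to -38.4 kcal/mol from start to end of the path. The potential was fitted to ωB97M-V/def2-TZVPD.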